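Which groups sit on the reacting atoms of `CO[C:8](C)=[C:2]=O.C1COC(C[CH:5]=[O:4])O1>>CO[C@@:8]1(C)[C:2](=O)[O:4][C@H:5]1CC1OCCO1`? In the ketene, C8 bears a methoxy group and a methyl group, and C2 carries two double bonds, one to C8 and one to its own oxygen. Neither atom bears a hydrogen. In the aldehyde, C5 bears one hydrogen and a methylene group and is double-bonded to O4. The methylene group ends on a carbon of a five-membered ring. That ring holds two oxygens, both bonded to the same carbon.

Which atoms meet? The product settles it: C8 is bonded to C5, and C2 is bonded to O4. So two bonds form between the two molecules, C8-C5 and C2-O4, and a ring closes. As drawn, the new ring of the product has four members: three carbons and one oxygen.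

What becomes of the double bonds at these atoms? C8-C2 drops to a single bond. C5-O4 drops to a single bond. C2 keeps the double bond to its own oxygen, so the product is a cyclic ester. No bond breaks as drawn, and every atom of both molecules stands in the product.

What stays as it was? The methoxy and methyl groups remain on C8, and the hydrogen and the methylene group remain on C5. The five-membered ring with its two oxygens stays whole, and none of its bonds changes. What is new lies at the ring carbons C8 and C5: each now bears four different groups, and the product is drawn with a defined configuration at both.

No structure was relaxed in a solvent: each number there rests on single points at the gas-phase geometries and is set against the gas phase; energies are electronic, at B3LYP-D3(BJ)/def2-SVP, the barrier counted from the complex of the two partners; 0.5 kcal/mol or less counts as about the same. The calculation finds a barrier of 21.7 kcal/mol in the gas phase.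

In acetonitrile the conductor-like model lowers the barrier by 1.5 kcal/mol and SMD lowers it by 1.6 kcal/mol. In toluene the conductor-like model lowers the barrier by 0.9 kcal/mol and SMD lowers it by 0.8 kcal/mol. Acetonitrile leaves the barrier 0.6 kcal/mol below where toluene leaves it, both in the conductor-like model.

By charge is meant the IAO charge. The labelled atoms are, as drawn, the two ketene carbons C8 and C2 and the aldehyde carbon C5 with its oxygen O4: C8-C5 and C2-O4 are the new bonds, and C8-C2 and C5-O4 each drop to a single bond. Signs aside, the labelled atoms bear about as much charge at the transition state as at the reactant end of the path. Of every 100 steps computed alike whose labelled atoms bear about as much charge, signs aside, at the transition state, acetonitrile in the conductor-like model lowers the barrier in 46, leaves it about the same in 36 and raises it in 18: this step is one of the 46 with the lower barrier; in SMD acetonitrile lowers this step's barrier.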